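`O=[C:4]=[CH:2]Br.Clc1ccccc1[CH:7]=[O:8]>>O=[C:4]1[C@H:2](Br)[C@H:7](c2ccccc2Cl)[O:8]1`

`O=[C:4]=[CH:2]F.Clc1ccccc1[CH:7]=[O:8]>>O=[C:4]1[C@H:2](F)[C@H:7](c2ccccc2Cl)[O:8]1`

The two reactions shown share their class: either one, taken from left to right as drawn, is a [2+2] cycloaddition of a ketene with a carbonyl compound to a beta-lactone.

A single atom separates the two drawings: the bromo member carries bromine on C2, and the fluoro member carries fluorine on C2. The left-hand side of each reaction holds two separate molecules. One is the ketene, `O=[C:4]=[CH:2]Br` in the bromo member and `O=[C:4]=[CH:2]F` in the fluoro member, with C2 doubly bonded to C4. The other is the same aldehyde in both, `[O:8]=[CH:7]c1ccccc1Cl`, with C7 doubly bonded to O8 and attached to a benzene ring that bears chlorine at the neighbouring ring position. The right-hand side holds one molecule, the beta-lactone: `O=[C:4]1[O:8][C@@H:7](c2ccccc2Cl)[C@H:2]1Br` in the bromo member and `O=[C:4]1[O:8][C@@H:7](c2ccccc2Cl)[C@H:2]1F` in the fluoro member. Its ring has four members. In both reactions, two bonds are new on the right-hand side: C2-C7 and C4-O8. C2-C4 drops to a single bond. C7-O8 drops to a single bond. On the left-hand side, the halogen sits on C2, an atom whose bonds change, as one of the two ketene carbons. On the right-hand side, it sits on C2 as well, now a ring carbon bonded to both C4 and C7.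

Both reaction energies are defined alike: the difference between the separate, relaxed molecules of the two sides, with the left-hand side subtracted; gas phase and electronic energy are common to the four reaction energies; the same structures, those optimised at B3LYP-D3(BJ)/def2-SVP, are used at both levels; which member has the lower, that is the more negative, reaction energy is said only for differences above 1.0 kcal/mol.

At B3LYP/def2-SVP the bromo member shows a reaction energy of -26.5 kcal/mol, the fluoro member one of -37.1 kcal/mol: a difference of 10.6 kcal/mol, and the fluoro member lies lower.

At B3LYP-D3(BJ)/def2-SVP, -34.1 kcal/mol is computed as the reaction energy of the bromo member, -42.2 kcal/mol as that of the fluoro member: a difference of 8.1 kcal/mol, and the fluoro member lies lower.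

The difference, the fluoro member's reaction energy less the bromo member's, is itself a reaction energy: that of a formal exchange, the fluoro member's reaction run forwards and the bromo member's run backwards.

From B3LYP/def2-SVP to B3LYP-D3(BJ)/def2-SVP, -7.6 kcal/mol is the shift of the bromo member's reaction energy and -5.1 kcal/mol that of the fluoro member's: the difference goes from -10.6 kcal/mol to -8.1 kcal/mol, a change of 2.5 kcal/mol.

For 461 pairs from 357 reactions of the class, by size, reaction energies shift by 5.4 kcal/mol in the median and differences change by 0.9 kcal/mol; eight in ten differences change by no more than 1.5 kcal/mol; ranking is possible at B3LYP/def2-SVP for 396 pairs: at B3LYP-D3(BJ)/def2-SVP the ranking comes out the same in 379, opposite in none, too close to call in 17; that count includes this pair.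

On a further pair from this class, take the difference at B3LYP-D3(BJ)/def2-SVP to be its value at B3LYP/def2-SVP: within 1.5 kcal/mol of that value eight times out of ten; of the 396 ranked pairs the ranking survives in 379; for a single reaction energy the median shift is 5.4 kcal/mol, two times the difference's 0.9 kcal/mol or more; whether either level is right in itself, these counts do not say.

For this pair the rule is off by 2.5 kcal/mol, a miss outside the 1.5 kcal/mol that covers eight pairs in ten; the ranking is the same both times: the fluoro member lies lower at B3LYP/def2-SVP and at B3LYP-D3(BJ)/def2-SVP.

How often such an estimate holds was counted on some computed cases of the class; for further cases it may hold less often.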